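`C[C:8](C)=[N:4]/[C:1](C)=[CH:9]/N`

Four atoms make up the ring in which everything changes: C8, N4, C1 and C9, and they form that four-membered ring at the saddle point. What do the drawn structures say about them? The open chain is `C[C:8](C)=[N:4]/[C:1](C)=[CH:9]/N`. In it C8 carries two methyl groups and is doubly bonded to N4; N4 is singly bonded to C1, which carries a methyl group; C1 is doubly bonded to C9, and C9 bears the amino group. The closed species is `C[C:8]1(C)[N:4]=[C:1](C)[CH:9]1N`. To get there, C8-C9 forms. C8-N4 drops to a single bond. C1-N4 rises to a double bond. C1-C9 drops to a single bond. So one new bond closes the chain while the two double bonds give way to one.

A sceptic now has to ask what a barrier for this closure means. A barrier at which level, in which medium, counted from where? The convention comes before any number: unless something else is named, an energy here is an electronic energy at B3LYP-D3(BJ)/def2-SVP in the gas phase, and a barrier is counted from the minimum at the reactant end of the path. The saddle point and the minima on both sides of it were optimised at that same level, and each other level is a single point on those geometries.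

How high is the climb at the geometry's own level, and what do the other three levels give for it? In the calculation, with the saddle point and the minima on both sides kept as optimised at B3LYP-D3(BJ)/def2-SVP, the barrier in electronic energy above the minimum at the reactant end of the path in the gas phase comes to 33.4 kcal/mol at B3LYP-D3(BJ)/def2-SVP, 34.1 kcal/mol at B3LYP/def2-SVP, 34.6 kcal/mol at M06-2X/def2-TZVP and 32.7 kcal/mol at ωB97M-V/def2-TZVP.

What does the closure cost or return between its two ends? At the geometry's own level the calculation gives a reaction energy in electronic energy between the minima at the two ends of the path at B3LYP-D3(BJ)/def2-SVP in the gas phase that comes to 7.1 kcal/mol. With the dispersion term left out it gives a reaction energy in electronic energy between the minima at the two ends of the path at B3LYP/def2-SVP//B3LYP-D3(BJ)/def2-SVP in the gas phase that comes to 7.8 kcal/mol. Next comes a reaction energy in electronic energy between the minima at the two ends of the path at M06-2X/def2-TZVP//B3LYP-D3(BJ)/def2-SVP in the gas phase that comes to 4.0 kcal/mol. The remaining level gives a reaction energy in electronic energy between the minima at the two ends of the path at ωB97M-V/def2-TZVP//B3LYP-D3(BJ)/def2-SVP in the gas phase that comes to 0.9 kcal/mol.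

How much of the barrier hangs on the dispersion term? The calculation finds that at B3LYP-D3(BJ)/def2-SVP, in electronic energy, the D3(BJ) dispersion term moves the barrier, counted from the minimum at the reactant end of the path, by 0.7 kcal/mol, which counts as about the same. And how does the barrier move against the geometry's own level when the level is changed? Going on in the same order of levels, in electronic energy in the gas phase, the change from B3LYP-D3(BJ)/def2-SVP to M06-2X/def2-TZVP//B3LYP-D3(BJ)/def2-SVP raises the barrier, counted from the minimum at the reactant end of the path, by 1.2 kcal/mol. For the remaining level, in electronic energy in the gas phase, the change from B3LYP-D3(BJ)/def2-SVP to ωB97M-V/def2-TZVP//B3LYP-D3(BJ)/def2-SVP moves the barrier, counted from the minimum at the reactant end of the path, by 0.8 kcal/mol, which counts as about the same.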